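In `CC[C:1]#[N+:6][O-:7]` the carbon C1 carries an ethyl group and is triply bonded to N6, which bears O7. In `C[C:2](C=O)=[CH2:3]` the alkene carbon C2 carries a methyl group and an aldehyde group, while C3 is a plain methylene end. The step is drawn as `CC[C:1]#[N+:6][O-:7].C[C:2](C=O)=[CH2:3]>>CC[C:1]1=[N:6][O:7][CH2:3][C@@:2]1(C)C=O`. The step drawn here, read from left to right, is a 1,3-dipolar cycloaddition of a nitrile oxide to an alkene. The bonds C1-C2 and O7-C3 form. C1-N6 drops to a double bond, and C2-C3 drops to a single bond. The product holds a five-membered ring of C1, N6, O7, C3 and C2, and C2 there has four carbon neighbours. At the transition state the reacting atoms form a ring of five atoms in the s-trans form, with the oxygen of the aldehyde on the side of its bond to C2 away from the double bond C2-C3.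

How high should the barrier be? The forecaster reasoned that the aldehyde should make the alkene an electron-poor partner for the dipole. It expected the quaternary centre forming at C2 to add slightly to the barrier. The forecaster reasoned that two new sigma bonds should outweigh the pi bonds spent and the lost conjugation of the aldehyde. It expected a strongly exothermic step and judged that the substituent pattern should leave that unchanged.

Unless something else is named, barriers are counted from the separated molecules and given in electronic energy, in the gas phase, at ωB97M-V/def2-TZVP//B3LYP-D3(BJ)/def2-SVP. The calculation finds a barrier that comes to 10.9 kcal/mol above the separated molecules, in electronic energy at ωB97M-V/def2-TZVP//B3LYP-D3(BJ)/def2-SVP in the gas phase. As for the height of this saddle point, the blind forecast of 13.5 kcal/mol for the barrier in electronic energy above the separated molecules at ωB97M-V/def2-TZVP//B3LYP-D3(BJ)/def2-SVP in the gas phase lies 2.6 kcal/mol over the calculated value. With zero-point energy included, the count becomes a barrier that comes to 11.9 kcal/mol above the separated molecules, in electronic energy with zero-point energy at ωB97M-V/def2-TZVP//B3LYP-D3(BJ)/def2-SVP in the gas phase.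

The enthalpy of activation is the enthalpy of the transition state minus that of the starting molecules, and it takes in vibrational and thermal energy at the chosen temperature. For this step it appears as a barrier that comes to 11.2 kcal/mol above the separated molecules, in enthalpy at ωB97M-V/def2-TZVP//B3LYP-D3(BJ)/def2-SVP in the gas phase. Free energy brings a barrier that comes to 24.8 kcal/mol above the separated molecules, in free energy (harmonic, 1 atm) at ωB97M-V/def2-TZVP//B3LYP-D3(BJ)/def2-SVP in the gas phase. A separate treatment of the low modes gives a barrier that comes to 25.2 kcal/mol above the separated molecules, in free energy (low modes after Grimme, 1 atm) at ωB97M-V/def2-TZVP//B3LYP-D3(BJ)/def2-SVP in the gas phase. The other standard state yields a barrier that comes to 22.9 kcal/mol above the separated molecules, in free energy (harmonic, 1 M) at ωB97M-V/def2-TZVP//B3LYP-D3(BJ)/def2-SVP in the gas phase. Both choices at once yield a barrier that comes to 23.3 kcal/mol above the separated molecules, in free energy (low modes after Grimme, 1 M) at ωB97M-V/def2-TZVP//B3LYP-D3(BJ)/def2-SVP in the gas phase.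

The count can also start from the complex that the two molecules form on meeting. From that zero the saddle point stands at a barrier that comes to 17.1 kcal/mol above the complex of the two partners, in electronic energy at ωB97M-V/def2-TZVP//B3LYP-D3(BJ)/def2-SVP in the gas phase. The free energy from this zero shows a barrier that comes to 20.2 kcal/mol above the complex of the two partners, in free energy (harmonic, 1 M) at ωB97M-V/def2-TZVP//B3LYP-D3(BJ)/def2-SVP in the gas phase.

What remains is where the step leads. The path ends with a reaction energy that comes to -36.1 kcal/mol between the minima at the two ends of the path, in electronic energy at ωB97M-V/def2-TZVP//B3LYP-D3(BJ)/def2-SVP in the gas phase. The geometry level shows a reaction energy that comes to -27.4 kcal/mol between the minima at the two ends of the path, in electronic energy at B3LYP-D3(BJ)/def2-SVP in the gas phase. The full reaction has a reaction energy that comes to -42.8 kcal/mol between the separate, relaxed molecules of the two sides, in electronic energy at ωB97M-V/def2-TZVP//B3LYP-D3(BJ)/def2-SVP in the gas phase. The blind forecast of -42.0 kcal/mol for the reaction energy in electronic energy between the separate, relaxed molecules of the two sides at ωB97M-V/def2-TZVP//B3LYP-D3(BJ)/def2-SVP in the gas phase lies 0.8 kcal/mol over the calculated value and counts as a hit.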